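Two groups stand out on the ring in this reaction: `CN(C)C(=O)[C:8]1=[C:3](C(F)(F)F)[CH2:6][N:9]=[N:2][CH2:7]1>>CN(C)C(=O)[C:8]([C:3](C(F)(F)F)=[CH2:6])=[CH2:7].[N:9]#[N:2]`. The trifluoromethyl group sits on C3, and the dimethylamide group sits on C8, bound through its carbonyl carbon. C3 and C8 are neighbours, joined by the ring's carbon-carbon double bond, and neither of them carries a hydrogen. Next to C3 stands C6, a methylene group, and next to C8 stands C7, also a methylene group. Each of these methylene carbons is bonded to one ring nitrogen: C6 to N9, C7 to N2. N9 and N2 are joined by a double bond and carry no substituent. Counting round from C8 through C3, C6, N9, N2 and C7 gives a six-membered ring. The two carbons flanking the nitrogens are not alike: C6 has the carbon with the trifluoromethyl group as its neighbour, and C7 has the carbon with the dimethylamide group.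

The step drawn here, read from left to right, is a retro-Diels-Alder loss of dinitrogen from a 3,6-dihydropyridazine to a diene.

Reading across the arrow, two bonds break, C6-N9 and C7-N2, and no new connection between atoms appears. The ring opens at both of its carbon-nitrogen bonds and comes apart into two molecules. One is dinitrogen, `[N:9]#[N:2]`, made of N9 and N2, and its N2-N9 double bond becomes a triple bond. The other is the diene `CN(C)C(=O)[C:8]([C:3](C(F)(F)F)=[CH2:6])=[CH2:7]`. In that carbon chain, C6-C3 rises to a double bond, C8-C7 rises to a double bond, and C3-C8 drops to a single bond. Read along the chain, the diene runs C7, C8, C3, C6, with methylene ends at C6 and C7. The two groups stay where they were drawn, the trifluoromethyl group on C3 and the dimethylamide group on C8, now on the inner carbons of the diene. Neither group has a bond of its own among those that change. How far have C6-N9 and C7-N2 come at the saddle point, and where does that stand among steps of the same class?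

A bond's progress is the share made of its change in Wiberg bond order from end to end of the path; the energies, electronic, in the gas phase, at B3LYP-D3(BJ)/def2-SVP, count from the minimum at the reactant end of the path. 11.3 kcal/mol up to the saddle point, -29.9 kcal/mol from end to end of the path. At the saddle point C6-N9 measures 1.83 Å (bond order 0.58) and C7-N2 measures 1.85 Å (bond order 0.57). There the two breaking bonds have come 40% of their way on the mean; in its class, 274 steps computed alike, the median is 38% and eight of ten lie between 35% and 41%: this step lies at the upper edge of that span. Up to a reaction energy of -31.5 kcal/mol, their median, these steps make up the more downhill half, with saddle points at a median of 38%; the other half at 39%: in this class the two halves do not part clearly; this step is of the less downhill half. From class to class: of the 87 classes computed alike, the third whose median reaction energies are the most downhill (-107.9 kcal/mol to -31.5 kcal/mol) has its classes' saddle points at a median of 27%, the middle third 39%, the third at the uphill end (-9.5 kcal/mol to +39.7 kcal/mol) 51%; this step's class, at -31.5 kcal/mol, is of the first third; for related steps textbooks know this direction, the more downhill the earlier the saddle point, as the Hammond postulate.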